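Student: What happens to the atoms and the energy when this diazo compound meets this thiocarbonyl group?

Tutor: Let us start at the reactant end of the path, with both molecules exactly as drawn, and read the labels with care. The reaction is `CC[CH:2]=[N+:5]=[N-:4].C1CC[C:1](=[S:7])C1>>CC[C@@H:2]1[N:5]=[N:4][C:1]2(CCCC2)[S:7]1`. On the left stands the diazo compound. C2 carries an ethyl group and one hydrogen and is doubly bonded to N5, which is doubly bonded in turn to N4. N5 bears a formal positive charge and N4 a formal negative charge. In the second molecule, C1 is a member of a five-membered carbon ring and carries S7 through a double bond. As drawn, from left to right, this step is a 1,3-dipolar cycloaddition of a diazo compound to a thiocarbonyl group.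

Now read the right-hand side of the drawing. The atoms C2, N5 and N4 form a chain, and C1 and S7 form a pair. Each end of the chain gets joined to one atom of the pair. Two bonds form: C2-S7 and N4-C1. The atoms C2, N5, N4, C1 and S7 are then linked in a new five-membered ring, and C1 belongs to both rings of the product. C2-N5 drops to a single bond, and S7-C1 drops to a single bond. The ethyl group stays on C2, and the carbon ring stays on C1.

What lies between these two drawings is open, and two conventions come next. Energies are given in electronic energy at B3LYP-D3(BJ)/def2-SVP in the gas phase and a barrier is counted from the complex of the two partners, unless something else is named. By bond order is meant the Wiberg bond order in the IAO basis, by charge the IAO charge.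

Now keep your eye on the atom pairs of the new bonds, C2 with S7 and N4 with C1. Once 25% of the stretch of the path in which the bonds change lies behind, the electronic energy at B3LYP-D3(BJ)/def2-SVP in the gas phase has come to 5.6 kcal/mol above the complex of the two partners; C2-S7 measures 2.62 Å (bond order 0.16), N4-C1 measures 2.46 Å (0.16).

Where does the transition state lie? The transition state comes at 41% of the stretch of the path in which the bonds change.

How high does it stand? In the calculation the climb comes out as a 7.1 kcal/mol barrier at B3LYP-D3(BJ)/def2-SVP in the gas phase, in electronic energy, above the complex of the two partners, beside an 8.4 kcal/mol barrier at ωB97M-V/def2-TZVP//B3LYP-D3(BJ)/def2-SVP in the gas phase, in electronic energy, above the complex of the two partners.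

How far have the bond changes come there? Judged by how far the bond changes have come at the transition state, 30% on average (under 40% early, over 60% late), the transition state is early; the per cent of the stretch says where it lies on the way, which is another measure. Along the path the bonds change in one stage.

What do C2-S7 and N4-C1 measure on the product side of the transition state? Once 98% of the stretch of the path in which the bonds change lies behind, the electronic energy at B3LYP-D3(BJ)/def2-SVP in the gas phase has come to 20.2 kcal/mol below the complex of the two partners; C2-S7 measures 1.97 Å (bond order 0.90), N4-C1 measures 1.55 Å (0.92). At 98% of that stretch the path is not yet at its end: the energy there lies 4.6 kcal/mol above the minimum at the product end of the path. For the whole path the calculation gives a -24.8 kcal/mol reaction energy at B3LYP-D3(BJ)/def2-SVP in the gas phase, in electronic energy, between the minima at the two ends of the path. For steps of this kind the more reliable ωB97M-V/def2-TZVP puts the reaction energy about 8 kcal/mol lower than B3LYP-D3(BJ)/def2-SVP does, which would make it about -33 kcal/mol for this step.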